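On seeing `C=C[N:9]([CH3:2])[NH:7][C:5](=[CH2:6])N`, the forecaster thought of a fragmentation in which all the listed bond changes would happen in one cyclic pass. The drawn structures set the frame. H2 starts on the methyl carbon C2, which is bonded to N9. N9 is joined to N7, N7 to C5, and C5 carries both an amino group and the terminal methylene carbon C6. The six atoms H2, C2, N9, N7, C5 and C6 can therefore close a ring. In the reaction C6-H2 forms, H2-C2 breaks and N7-N9 breaks. The fragments are `C=CN=C` and `[H]/N=C(/C)N`.

For the barrier, the forecaster reasoned that the bond between the two nitrogen atoms should be weak and that stretching it would relieve the repulsion of the lone pairs. It reasoned further that the amino group on C5 should make C6 a willing taker of the hydrogen, and that the vinyl group on N9 would help to spread out the developing imine. All of this was expected to bring the barrier down. The forecaster argued on the other side that the hydrogen would have to leave a methyl carbon, mistakenly taken as unactivated although it is α to nitrogen, and that this should keep the barrier above that of a simple hydrogen shift. For the geometry, the forecaster assumed that a weak breaking bond would make the changes run rather evenly. Both breaking bonds were expected to be stretched partway at the saddle point. The forecaster judged that the reaction would release only a moderate amount of energy, and it concluded that the transition state should lie centrally on the path.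

The calculation locates a saddle point in which the reacting atoms form a ring of six atoms, with a single imaginary frequency of 472i cm-1. The hydrogen transfer comes up for inspection at its donor end, where the optimised minimum has H2-C2 at 1.11 Å at the reactant end of the path. The saddle point shows H2-C2 at 1.19 Å at the transition state, and the forecast of 1.35 Å for H2-C2 came out 0.16 Å too long. At the acceptor end of the transfer, the same structure has C6-H2 at 1.71 Å. The link between the nitrogen atoms starts with N7-N9 at 1.38 Å at the reactant end of the path. In the optimised saddle point one finds N7-N9 at 2.10 Å at the transition state. On this distance, the forecast of 1.95 Å for N7-N9 came out 0.15 Å too short, which counts as a hit.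

How far each bond has come is a matter of bond orders; by bond order is meant the Wiberg bond order in the IAO basis, by charge the IAO charge, at B3LYP-D3(BJ)/def2-SVP. N7-N9 stands at 62% of its change in bond order at the transition state. For the two bonds to the migrating hydrogen, H2-C2 stands at 24% of its change in bond order, and C6-H2 stands at 22% of its change in bond order. The changes thus run less evenly than the forecaster expected, with the breaking of N7-N9 ahead of the hydrogen transfer. On average the three forming and breaking bonds stand at 36% of their change in bond order. As to the place of the saddle point on the path, the blind forecast that the transition state would be central does not hold: this is an early transition state.

The remaining question is the height of the climb. For the energies, barriers are counted from the minimum at the reactant end of the path; unless something else is named they are given in electronic energy, in the gas phase, at M06-2X/def2-TZVP//B3LYP-D3(BJ)/def2-SVP. The fragmentation has a reaction energy of -14.5 kcal/mol in electronic energy between the minima at the two ends of the path at M06-2X/def2-TZVP//B3LYP-D3(BJ)/def2-SVP in the gas phase. With the geometry's own functional, the computed climb is a 41.0 kcal/mol barrier in electronic energy above the minimum at the reactant end of the path at B3LYP-D3(BJ)/def2-SVP in the gas phase. A second functional yields a 47.4 kcal/mol barrier in electronic energy above the minimum at the reactant end of the path at ωB97M-V/def2-TZVP//B3LYP-D3(BJ)/def2-SVP in the gas phase. The reference treatment yields a 48.1 kcal/mol barrier in electronic energy above the minimum at the reactant end of the path at M06-2X/def2-TZVP//B3LYP-D3(BJ)/def2-SVP in the gas phase. The blind forecast of 33.0 kcal/mol for the barrier in electronic energy above the minimum at the reactant end of the path at M06-2X/def2-TZVP//B3LYP-D3(BJ)/def2-SVP in the gas phase came out 15.1 kcal/mol too low.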